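`CCC[C@H](NC(=O)[C@@H]1CCCC(=O)N1)C(=O)[N:3]1[CH2:5][CH2:4][CH2:2][CH2:1][C@H:6]1[C:7](N)=O`

The ring C5-C4-C2-C1-C6-N3 is what moves, and I start there.

`CCC[C@H](NC(=O)[C@@H]1CCCC(=O)N1)C(=O)[N:3]1[CH2:5][CH2:4][CH2:2][CH2:1][C@H:6]1[C:7](N)=O`

The motion is a piperidine ring moving out of its chair. I walk around it first. N3 carries an acyl group. That acyl carbon leads to a carbon bearing a propyl chain and an amide nitrogen, and this chain ends in a second ring, a lactam. C5 and C6 flank N3, and C2 sits opposite N3. C6 is the only ring carbon with a substituent, and C7 is the carbon of its primary amide. Behind the structures and energies stands a neural network potential named OrbMol v2. I go back to C6 and its neighbour. In the chair, C7 on C6 is axial. A chair with an axial group need not be the lower of the ring's two chairs. The forecaster reasoned from the drawing alone.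

The forecaster began at N3, where the acyl group held the nitrogen nearly flat, and took this as the reason for the starting chair, with the amide on C6 kept away from the acyl oxygen and side chain. The flat nitrogen also seemed to ease the chair on that side, leaving part of the distortion already paid for. The barrier was thought to come mainly from eclipsing along C4-C2 and C2-C1 as the far end of the ring passed through a half-chair-like geometry, and to lie a little below that of a plain carbon ring of the same size. The twist form was expected to keep C7 pseudo-axial, which held the end point fairly low despite some eclipsing and flagpole-type strain. A hydrogen bond from the primary amide to a neighbouring backbone carbonyl might bend along the way and add a little cost, though the flexible chain could follow the ring. The forecaster then committed to a moderate barrier and an end point well beneath it.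

The potential imitates ωB97M-V in def2-TZVPD. Now I read the path. The ring starts as a chair and ends as a boat-like form. The measure is gas-phase electronic energy, from the starting form. I find a climb of 6.3 kcal/mol to the saddle point. The path was traced from one initial conformer. For the barrier the guess stood at 10.0 kcal/mol, 3.7 kcal/mol too high. The end lies 2.3 kcal/mol above the start. On the end minus the start the forecaster gave 4.0 kcal/mol, which is 1.7 kcal/mol too high. I also note a barrier of 4.0 kcal/mol for the way back.

I follow the geometry along the path. The total pucker of the ring goes from 0.54 Å in the chair to 0.60 Å at the transition state and to 0.72 Å in the boat-like form. At the saddle point the total of the bond angles around N3 comes to 359°; it is about 360° in the chair and about 360° in the boat-like form. One last thing limits what I can claim. This is the first leg of a ring inversion; the way on to the other chair was not computed.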